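How far can one get with this step from the drawing alone, and where did the forecast for it land?

The forecaster could see the two structures and the bonds that change, and it could see no number of the calculation. Let us look at what it had in front of it. The reaction as drawn is `CC(C)[c:11]1cc[c:2]([O:9][CH2:8][CH:10]=[CH2:4])[cH:6][cH:7]1>>CC(C)[C:11]1=[CH:7][C@@H:6]([CH2:4][CH:10]=[CH2:8])[C:2](=[O:9])C=C1`.

Read the left side of the arrow. O9 is bonded to the ring carbon C2 and to C8, the methylene end of an allyl group whose other end is C4. C6 is a ring carbon next to C2 and carries a hydrogen. The isopropyl group stands on C11, across the six-membered ring from C2. Now read the right side. C6 carries the allyl group through C4, and C8 has become the free methylene end. So C6-C4 forms and O9-C8 breaks. C2-O9 rises to a double bond, C8-C10 rises to a double bond, and C10-C4 drops to a single bond.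

As drawn, from left to right, this step is a Claisen-type [3,3]-sigmatropic rearrangement of an allyl vinyl or allyl aryl ether, sulfide or amine.

What should such a step cost? The forecaster reasoned that the main cost would be the aryl ring giving up its ring stabilisation. It expected the step to be expensive next to the same shift on a simple vinyl ether. The forecaster thought the isopropyl group would make little difference. The forecaster judged that a boat arrangement would suffer from eclipsing and poorer orbital overlap, and it expected the boat to lie above the chair alternative. The forecaster concluded with a single figure for the barrier.

The geometry came next in its reasoning. The forecaster assumed the breaking carbon-oxygen bond would be the further along of the two, because that bond should be shorter to begin with and oxygen should be content to take electron density. It expected the loss of ring stabilisation to push the transition state toward the product. It also expected the boat to be looser on the forming side. The forecaster concluded that the forming bond would be the longer of the two, and it concluded that the transition state would be central.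

Now the calculation. The setting, unless another is named: electronic energy, ωB97M-V/def2-TZVP//B3LYP-D3(BJ)/def2-SVP, the gas phase, with a barrier measured from the minimum at the reactant end of the path. This step's numbers are for its boat transition state, which lies above the chair.

How high is the step? The calculation gives a 44.4 kcal/mol barrier above the minimum at the reactant end of the path, in electronic energy at ωB97M-V/def2-TZVP//B3LYP-D3(BJ)/def2-SVP in the gas phase. The blind forecast of 36.0 kcal/mol for the barrier in electronic energy above the minimum at the reactant end of the path at ωB97M-V/def2-TZVP//B3LYP-D3(BJ)/def2-SVP in the gas phase proved 8.4 kcal/mol too low. Next comes a reaction energy of 9.3 kcal/mol between the minima at the two ends of the path, in electronic energy at ωB97M-V/def2-TZVP//B3LYP-D3(BJ)/def2-SVP in the gas phase.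

What does the saddle point look like? It carries a single imaginary frequency of 342i cm-1. The path has a single stage. C6-C4 makes up 56% of the stretching of the two forming and breaking bonds in the imaginary mode, and O9-C8 makes up 44% of the stretching of the two forming and breaking bonds in the imaginary mode.

Take the breaking bond. The path runs through O9-C8 measuring 1.42 Å at the reactant end of the path and O9-C8 measuring 2.20 Å at the transition state. The forecast of 1.98 Å for O9-C8 proved 0.22 Å too short.

Turn to the forming bond. The path shows C6-C4 measuring 1.57 Å at the product end of the path and C6-C4 measuring 2.28 Å at the transition state. The forecast of 2.20 Å for C6-C4 proved 0.08 Å too short, which counts as a hit.

To go beyond lengths, we need two more quantities, and charges are IAO charges and bond orders are Wiberg bond orders in the IAO basis, at B3LYP-D3(BJ)/def2-SVP. For the ring carbon of the new bond, the calculation sets C6 with a charge of -0.20 e at the reactant end of the path beside C6 with a charge of -0.16 e at the transition state. For the allyl end of that bond, it sets C4 with a charge of -0.29 e at the reactant end of the path beside C4 with a charge of -0.20 e at the transition state.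

What about the bonds around them? At C2 the optimised structure has a bond order of 1.47 for C2-O9 and a bond order of 1.18 for C6-C2. Along the allyl chain it has a bond order of 1.53 for C8-C10 and a bond order of 1.43 for C10-C4. Further round the ring it has a bond order of 1.28 for C6-C7 and a bond order of 1.54 for C7-C11.

And how far have the two main bonds come? They stand at a bond order of 0.34 for C6-C4 and a bond order of 0.25 for O9-C8. C6-C4 has made 35% of its change in bond order, and O9-C8 has made 74% of its change in bond order. The two forming and breaking bonds have made 55% of their change in bond order on average. The blind forecast that the transition state would be central holds: the transition state is central.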